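`Fc1c(F)c(F)c([C:3]#[N+:1][CH2-:4])c(F)c1F.c1coc([C:9]#[N:2])n1`

One change only, for my own later reference: the group on C9 is oxazol-2-yl in one member and 3,5-difluorophenyl in the other. The oxazol-2-yl reaction as drawn is `Fc1c(F)c(F)c([C:3]#[N+:1][CH2-:4])c(F)c1F.c1coc([C:9]#[N:2])n1>>Fc1c(F)c(F)c([C:3]2=[N:1][CH2:4][N:2]=[C:9]2c2ncco2)c(F)c1F`. The 3,5-difluorophenyl member uses `[N:2]#[C:9]c1cc(F)cc(F)c1` as its nitrile in place of `[N:2]#[C:9]c1ncco1`, and its partner is the same `[CH2-:4][N+:1]#[C:3]c1c(F)c(F)c(F)c(F)c1F`. Two bonds form, C3-C9 and C4-N2. The product holds a new five-membered ring. The varied group sits directly on C9, an atom that takes on a new bond, and N2 is the atom next to C9 in the cyano group.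

Open questions. What does this one change do to the barrier? Which of the two new bonds does it reach at the transition state: C3-C9, C4-N2 or both? Where does each member end up?

For the energies, here the level is ωB97M-V/def2-TZVP//B3LYP-D3(BJ)/def2-SVP in the gas phase, energies are told in electronic energy and a barrier is measured from the separated molecules, save where something else is named. Comparing the two members in the calculation, from the 3,5-difluorophenyl member to the oxazol-2-yl member the barrier in electronic energy above the separated molecules at ωB97M-V/def2-TZVP//B3LYP-D3(BJ)/def2-SVP in the gas phase goes down by 5.2 kcal/mol, from 7.4 kcal/mol to 2.2 kcal/mol.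

Now each transition state, bond by bond. C9 carries the varied group. The bond to ask about next is C3-C9. How long is it at each saddle point? C3-C9 at the transition state of the oxazol-2-yl member, 2.24 Å, is longer than that bond at the transition state of the 3,5-difluorophenyl member, 2.20 Å. And how long is C4-N2, the bond that closes on the nitrogen of the cyano group? C4-N2 at the transition state of the oxazol-2-yl member, 2.49 Å, is longer than that bond at the transition state of the 3,5-difluorophenyl member, 2.34 Å.

How far have the two forming bonds come? A note on the scale: the bond orders are of Wiberg's kind, in the IAO basis, at B3LYP-D3(BJ)/def2-SVP. The mean share of their change in bond order that the two forming bonds have made at the transition state of the 3,5-difluorophenyl member, 25%, and that at the transition state of the oxazol-2-yl member, 21%, are about the same. As for the place on the path, the transition state is early in both members. How evenly do the two bonds change? The synchronicity at the transition state of the oxazol-2-yl member, 0.82, is smaller than that at the transition state of the 3,5-difluorophenyl member, 0.98. Within the 3,5-difluorophenyl member, C3-C9 and C4-N2 are about equally far along at the transition state of the 3,5-difluorophenyl member.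

Where does each step end? Both products hold the ring closed by C3-C9 and C4-N2. The reaction energy in electronic energy between the separate, relaxed molecules of the two sides at ωB97M-V/def2-TZVP//B3LYP-D3(BJ)/def2-SVP in the gas phase for the 3,5-difluorophenyl member, -65.8 kcal/mol, is higher than that for the oxazol-2-yl member, -70.9 kcal/mol.

How does the barrier go with the C4-N2 distance at the transition state?

In this pair the lower barrier in electronic energy above the separated molecules at ωB97M-V/def2-TZVP//B3LYP-D3(BJ)/def2-SVP in the gas phase goes with the longer C4-N2 distance at the transition state.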